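Which bonds have to be made and broken in `O=C1CC[N+:1](=[CH2:5])[N-:3]1.COB(OC)[CH:6]=[CH2:4]>>COB(OC)[C@@H:6]1[CH2:5][N:1]2CCC(=O)[N:3]2[CH2:4]1`? As drawn, from left to right, this step is a 1,3-dipolar cycloaddition of an azomethine imine to an alkene.

Two bonds form, C5-C6 and N3-C4, and you can read both off the labels. What happens to the double bonds? C5-N1 drops to a single bond, and C6-C4 drops to a single bond as well. Now look at the molecules. The azomethine imine is a five-membered ring of two nitrogens, two methylene carbons and a carbonyl carbon. N1 carries the positive charge and is double-bonded to C5, a methylene carbon outside the ring. N3 carries the negative charge and is bonded to N1 and to the carbonyl carbon. What does the alkene bring? The dimethoxyboryl group and one hydrogen sit on C6, and C4 is a methylene end. And the product? Both nitrogens are neutral there, and a new five-membered ring runs through C5, C6, C4, N3 and N1, sharing both nitrogens with the old ring. C6 is a stereocentre, drawn with one configuration.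

A barrier is counted from the separated molecules; all barriers rest on electronic energies from B3LYP-D3(BJ)/def2-SVP; nothing was optimised in a solvent model: the gas-phase geometries are kept, and the energy in such a model is computed on them as they are. This step has a barrier of 5.2 kcal/mol in a conductor-like polarizable continuum model of acetonitrile and one of 3.9 kcal/mol in the SMD (solvation model based on density) continuum model of acetonitrile: the change of model shifts the barrier by -1.3 kcal/mol. Across the 247 steps counted in this class, the shift of the barrier has -0.7 kcal/mol as its median and -1.2 kcal/mol to -0.4 kcal/mol as the span of eight in ten; this step, itself counted, lies below that span. Where a further step of this class comes in, to get the barrier in the SMD model of acetonitrile, take 0.7 kcal/mol off the one in the conductor-like model of acetonitrile, the margin being 0.5 kcal/mol (so far does the span reach from its median); the margin speaks of the shift alone and leaves open whether either model is right; at 0.5 kcal/mol the margin is over half of the median's 0.7 kcal/mol: the rule says which way the barrier shifts rather than how far. Worked through for this step, 5.2 kcal/mol less 0.7 kcal/mol equals 4.5 kcal/mol, and the calculation in the SMD model of acetonitrile has 3.9 kcal/mol, a distance of 0.6 kcal/mol, outside the margin; without the 0.7 kcal/mol of the rule the gap is 1.3 kcal/mol.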